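The bonds to be made and broken are read from the two sides of the drawn reaction, `[CH2:4]=[O+:1][O-:8].O=C1CCC[CH:2]=[C:6]1Cl>>O=C1CCC[C@H:2]2[O:8][O:1][CH2:4][C@@:6]12Cl`. The step drawn here, read from left to right, is a 1,3-dipolar cycloaddition of a carbonyl oxide to an alkene. Two bonds are new on the product side: C4-C6 and O8-C2. No bond is drawn as lost outright, yet two bonds that are double on the left are single on the right. C4-O1 drops to a single bond in the dipole, and C6-C2 drops to a single bond in the alkene. The left side holds two molecules. One is the carbonyl oxide `[CH2:4]=[O+:1][O-:8]`, a chain of three heavy atoms: the methylene carbon C4, which carries two hydrogen atoms, the central oxygen O1 with a formal positive charge, and the terminal oxygen O8 with a formal negative charge. The other is `O=C1CCC[CH:2]=[C:6]1Cl`, a six-membered cyclic ketone whose ring holds the alkene. In that alkene, C6 carries a chlorine atom and is bonded to the carbonyl carbon, while C2 carries one hydrogen atom. The right side holds one molecule, `O=C1CCC[C@H:2]2[O:8][O:1][CH2:4][C@@:6]12Cl`. A five-membered ring of C2, O8, O1, C4 and C6 shares the C6-C2 edge with the six-membered ring. O1 and O8 carry no formal charge in this product, and C2 and C6 are both drawn as stereocentres. Both reaction energies are differences between the separate, relaxed molecules of the two sides, product side less reactant side; throughout this class two molecules become one; everything here is at B3LYP-D3(BJ)/def2-SVP in the gas phase, the geometries and harmonic frequencies too. This step's reaction energy is -64.7 kcal/mol in electronic energy and -59.8 kcal/mol with zero-point energy: a correction of +4.9 kcal/mol. Every vibration keeps some energy even at absolute zero, its zero-point energy; two molecules end as one, so free motion has turned into further vibrations, and the product side holds more zero-point energy. Whatever the class, over 22,029 computed steps in which two molecules become one, the largest with 28 non-hydrogen atoms, the corrections centre on a median of +4.5 kcal/mol, with four in five between +3.4 kcal/mol and +5.6 kcal/mol; without a class to go by, the estimate is the electronic reaction energy plus 4.5 kcal/mol, give or take 1.1 kcal/mol. That count is mostly of cycloadditions, though, and a whole class of any kind can lie outside its margin. For the 241 steps counted in this class alone the correction has a median of +5.1 kcal/mol and spans +4.5 kcal/mol to +5.5 kcal/mol in four cases of five; this step lies inside that range. On a further step of the class the estimate of the reaction energy with zero-point energy is its electronic reaction energy plus 5.1 kcal/mol, give or take 0.6 kcal/mol (how far that range reaches from its median); both margins are on the correction between the two kinds of energy, neither on the level's own error. On this step, by the count of molecules alone, -64.7 kcal/mol plus 4.5 kcal/mol gives -60.2 kcal/mol, 0.4 kcal/mol from the computed -59.8 kcal/mol: inside the count's margin of 1.1 kcal/mol. With the class's median instead, -64.7 kcal/mol plus 5.1 kcal/mol makes -59.6 kcal/mol, 0.2 kcal/mol away from the computed -59.8 kcal/mol, inside the class's margin of 0.6 kcal/mol; on this step the class's rule is the closer of the two.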